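Here is the step we want to talk through: `C[C:1]#[N+:6][S-:2].FC(F)(F)Oc1cccc([CH:5]=[O:7])c1>>C[C:1]1=[N:6][S:2][C@H:5](c2cccc(OC(F)(F)F)c2)[O:7]1`. Two bonds have to be made, C1-O7 and S2-C5, and no bond has to break outright. O7-C5 drops to a single bond, and C1-N6 is drawn triple on the left and double on the right. Let us read the partners. In the first, C1 carries the methyl group, N6 the formal positive charge and S2 the formal negative charge. In the second, C5 is the aldehyde carbon, bound to an aryl ring that bears the trifluoromethoxy group. C1, N6, S2, C5 and O7 close a five-membered ring in the product.

The step drawn here, read from left to right, is a 1,3-dipolar cycloaddition of a nitrile sulfide to a carbonyl group.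

The saddle point and the minima on both sides are optimised at B3LYP-D3(BJ)/def2-SVP in gas phase, and every other level is a single point on those geometries. How high is the saddle point, what does each level say of it, and how far apart do the numbers lie? What does each level give for the reaction energy?

Unless something else is named, an energy here is an electronic energy at B3LYP-D3(BJ)/def2-SVP in the gas phase, and a barrier is counted from the complex of the two partners. For the saddle point itself, the calculation gives an 11.6 kcal/mol barrier in electronic energy above the complex of the two partners at B3LYP-D3(BJ)/def2-SVP in the gas phase. The first single point gives an 11.7 kcal/mol barrier in electronic energy above the complex of the two partners at B3LYP-D3(BJ)/def2-TZVP//B3LYP-D3(BJ)/def2-SVP in the gas phase. The next line on the board carries a 14.3 kcal/mol barrier in electronic energy above the complex of the two partners at M06-2X/6-31G(d)//B3LYP-D3(BJ)/def2-SVP in the gas phase. Under that stands a 14.1 kcal/mol barrier in electronic energy above the complex of the two partners at M06-2X/def2-TZVP//B3LYP-D3(BJ)/def2-SVP in the gas phase. Then comes a 9.3 kcal/mol barrier in electronic energy above the complex of the two partners at PBE0-D3(BJ)/def2-TZVP//B3LYP-D3(BJ)/def2-SVP in the gas phase. The last line holds a 14.3 kcal/mol barrier in electronic energy above the complex of the two partners at ωB97X-D/6-311+G(d,p)//B3LYP-D3(BJ)/def2-SVP in the gas phase.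

Now the reaction energies, line by line in the same order. We start with a reaction energy of -18.1 kcal/mol in electronic energy between the minima at the two ends of the path at B3LYP-D3(BJ)/def2-SVP in the gas phase, and beside it we write a reaction energy of -18.6 kcal/mol in electronic energy between the minima at the two ends of the path at B3LYP-D3(BJ)/def2-TZVP//B3LYP-D3(BJ)/def2-SVP in the gas phase. The next pair of lines holds a reaction energy of -24.8 kcal/mol in electronic energy between the minima at the two ends of the path at M06-2X/6-31G(d)//B3LYP-D3(BJ)/def2-SVP in the gas phase and a reaction energy of -24.4 kcal/mol in electronic energy between the minima at the two ends of the path at M06-2X/def2-TZVP//B3LYP-D3(BJ)/def2-SVP in the gas phase. The last pair holds a reaction energy of -29.3 kcal/mol in electronic energy between the minima at the two ends of the path at PBE0-D3(BJ)/def2-TZVP//B3LYP-D3(BJ)/def2-SVP in the gas phase and a reaction energy of -24.0 kcal/mol in electronic energy between the minima at the two ends of the path at ωB97X-D/6-311+G(d,p)//B3LYP-D3(BJ)/def2-SVP in the gas phase.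

Now we return to the barriers and set each single point against the geometry's own level, in the order we have on the board. We begin at the top: going from B3LYP-D3(BJ)/def2-SVP to B3LYP-D3(BJ)/def2-TZVP//B3LYP-D3(BJ)/def2-SVP, in electronic energy in the gas phase, moves the barrier, counted from the complex of the two partners, by 0.1 kcal/mol, which counts as about the same. On the second line, going from B3LYP-D3(BJ)/def2-SVP to M06-2X/6-31G(d)//B3LYP-D3(BJ)/def2-SVP, in electronic energy in the gas phase, raises the barrier, counted from the complex of the two partners, by 2.7 kcal/mol. On the third, going from B3LYP-D3(BJ)/def2-SVP to M06-2X/def2-TZVP//B3LYP-D3(BJ)/def2-SVP, in electronic energy in the gas phase, raises the barrier, counted from the complex of the two partners, by 2.5 kcal/mol. On the fourth, going from B3LYP-D3(BJ)/def2-SVP to PBE0-D3(BJ)/def2-TZVP//B3LYP-D3(BJ)/def2-SVP, in electronic energy in the gas phase, lowers the barrier, counted from the complex of the two partners, by 2.3 kcal/mol. And on the line at the bottom of the board, going from B3LYP-D3(BJ)/def2-SVP to ωB97X-D/6-311+G(d,p)//B3LYP-D3(BJ)/def2-SVP, in electronic energy in the gas phase, raises the barrier, counted from the complex of the two partners, by 2.7 kcal/mol.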